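The forecaster's first thought on seeing these two small molecules was that both hydrogens would have to leave as one molecule through a cyclic arrangement of four atoms, and that such an event should be intrinsically costly.

The structures themselves fix what has to happen. Partner A is `[CH2:9]=N`, which bears H9 and C9, and partner B is `C[OH:3]`, which bears O3 and H3. In this step H3-H9 forms and O3-C9 forms, while C9-H9 breaks and O3-H3 breaks. The reacting atoms O3, H3, H9 and C9 form a ring of four atoms at the transition state. The carbon-nitrogen double bond is kept as drawn, and the methyl group stays on O3. The products are `[H]/N=C\OC` and `[H][H]`.

The forecaster reasoned that the two hydrogens had to approach each other while both were still partly bound to their heavy atoms. It expected poor overlap between their orbitals in that geometry. The forecaster thought the imine carbon moderately electrophilic and the oxygen a decent nucleophile, and it reasoned that this pairing would help the O3-C9 bond to begin. The forecaster judged the overall exchange of bonds to be slightly uphill in electronic energy, and it concluded that the transition state should be late. The forecaster expected H3-H9 to be still stretched at that point, and it expected O3-C9 to be still long beside the final single bond. The barrier should lie in the range the forecaster thought typical of four-center eliminations of hydrogen.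

The calculation can now be taken item by item, in the order of the questions that the structures raise: the height of the climb, the two new contacts, the distribution of charge, and the look of the transition state.

Energy is the first quantity to settle. What follows is electronic energy at ωB97M-V/def2-TZVP on geometries from B3LYP-D3(BJ)/def2-SVP in the gas phase wherever nothing else is named, with each barrier counted from the separated molecules. The calculation arrives at a barrier in electronic energy above the separated molecules at ωB97M-V/def2-TZVP//B3LYP-D3(BJ)/def2-SVP in the gas phase that comes to 77.6 kcal/mol. The blind forecast of 82.0 kcal/mol for the barrier in electronic energy above the separated molecules at ωB97M-V/def2-TZVP//B3LYP-D3(BJ)/def2-SVP in the gas phase was 4.4 kcal/mol too high.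

The geometry of the four-atom ring comes next. Two lengths frame the contact between the hydrogens: H3-H9 measuring 0.76 Å at the product end of the path and H3-H9 measuring 1.03 Å at the transition state. The forecast of 1.05 Å for H3-H9 was 0.02 Å too long, which counts as a hit.

The new link between oxygen and carbon is framed likewise, with O3-C9 measuring 1.36 Å at the product end of the path and O3-C9 measuring 1.73 Å at the transition state. The forecast of 1.85 Å for O3-C9 was 0.12 Å too long, which counts as a hit.

The bonds that break belong to the same ring. The reactants bring C9-H9 measuring 1.11 Å at the reactant end of the path and O3-H3 measuring 0.96 Å. The optimised structure then has C9-H9 measuring 1.57 Å at the transition state and O3-H3 measuring 1.22 Å.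

Frontier orbitals offer a further view of the pair of molecules. The first of them comes to the HOMO of partner A at -7.3 eV at B3LYP-D3(BJ)/def2-SVP and the LUMO of partner A at -0.4 eV at B3LYP-D3(BJ)/def2-SVP. Its counterparts are the HOMO of partner B at -7.3 eV at B3LYP-D3(BJ)/def2-SVP and the LUMO of partner B at 1.4 eV at B3LYP-D3(BJ)/def2-SVP. The gap from the HOMO of partner B to the LUMO of partner A at B3LYP-D3(BJ)/def2-SVP, 6.9 eV, is smaller than the gap from the HOMO of partner A to the LUMO of partner B at B3LYP-D3(BJ)/def2-SVP, 8.7 eV.

The remaining questions concern the electrons of the ring. By bond order is meant the Wiberg bond order in the IAO basis, by charge the IAO charge, at B3LYP-D3(BJ)/def2-SVP. For the hydrogen that starts on carbon, the calculation places 0.10 e on H9 at the reactant end of the path and -0.15 e on H9 at the transition state. For the hydrogen that starts on oxygen, the same two points give 0.34 e on H3 at the reactant end of the path and 0.25 e on H3 at the transition state.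

The contacts that are forming show an H3-H9 bond order of 0.37 and an O3-C9 bond order of 0.54. The bonds that are breaking show a C9-H9 bond order of 0.35 and an O3-H3 bond order of 0.40. Measured against the end points, H3-H9 has covered 37% of the way to its product bond order, and O3-C9 has covered 51% of the way to its product bond order. On the breaking side, C9-H9 has covered 62% of the way to its product bond order, and O3-H3 has covered 55% of the way to its product bond order. At the transition state, C9-H9 is further along than H3-H9. Along the path O3-H3 and O3-C9 change together. The path has a single stage, with a synchronicity of 0.91 at the transition state. On average the four forming and breaking bonds stand at 51% of their change in bond order at the transition state. The blind forecast that the transition state would be late does not hold: the transition state is central.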